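Which bonds change in the step `C[BH-:7](C)[N+:4](c1ccoc1)=[CH2:6]>>C[B:7](C)[N:4](c1ccoc1)[CH3:6]`, and what does its computed barrier say for a further step of the same class? Boron atom B7 carries two methyl groups, H7 and N4, and bears the formal negative charge. N4 bears the formal positive charge; beside B7 it holds a furan ring, bound through a ring carbon one atom removed from the oxygen, and a double bond to C6. C6 is the methylene end of that double bond, with two hydrogens of its own and no other substituent. As drawn, from left to right, this step is a hydride shift from boron to carbon in the Lewis adduct of a borane and an imine. The step starts from the Lewis adduct of the borane and the imine, and the B-N bond stays; the saddle point and the path are computed here for that adduct alone, in the gas phase. The reactant is a neutral molecule with its two formal charges on the neighbouring atoms B7 and N4. In the step, H7 passes from B7 to C6: the H7-C6 bond forms and the B7-H7 bond breaks. C6-N4 drops to a single bond. The product carries no formal charge. In it, B7 has three substituents, the two methyl groups and N4, and C6 is a methyl group on N4, with H7 as its third hydrogen. Barriers are told in electronic energy, at B3LYP-D3(BJ)/def2-SVP; the zero of every barrier is the reactant at its lowest located minimum; the structures are the gas-phase ones throughout, and a solvent model is laid on them in single-point calculations. In the gas phase this step's barrier is 25.6 kcal/mol; in a conductor-like polarizable continuum model of toluene it is 26.6 kcal/mol; the shift with the change of medium is +1.0 kcal/mol. Taking the 108 counted steps of the class together, a median shift of +1.4 kcal/mol is found, and a span of +1.0 kcal/mol to +1.8 kcal/mol for eight of ten; this step is one of the counted; it lies at the lower edge of that span. Where a further step of this class comes in, its barrier in the gas phase plus 1.4 kcal/mol stands for the one in the conductor-like model of toluene, the margin being 0.4 kcal/mol, the span's greatest distance from the median; the margin speaks of the shift alone and leaves open whether the continuum model is right. This step's barrier by the rule is 25.6 kcal/mol plus 1.4 kcal/mol, which is 27.0 kcal/mol, beside 26.6 kcal/mol computed in the conductor-like model of toluene, and that leaves 0.4 kcal/mol, inside the margin; the barrier in the gas phase, left as it is, lies 1.0 kcal/mol from the value computed in the conductor-like model of toluene.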